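In `CC(=O)OCc1ccc([N:8]2[CH2:2][C:5]2(C#N)C#N)cc1>>CC(=O)OCc1ccc([N+:8](=[CH2:2])[C-:5](C#N)C#N)cc1`, two cyano groups sit on C5, and C5 carries no hydrogen. Its neighbour C2 is a plain methylene with two hydrogens and no other group. N8 has no hydrogen either: it is bonded to C2, to C5 and to a carbon of a benzene ring. At the para position of that benzene ring stands a second methylene, and this one bears an acetate ester through the ester oxygen, with a methyl group on the carbonyl at the far end of the chain. Read plainly, the starting material is a three-membered ring of one nitrogen and two carbons, closed by one carbon-carbon bond and two carbon-nitrogen bonds. One molecule goes in and one comes out, with the same atoms and nothing lost or picked up on the way. The ring opens as C5-C2 breaks, and that is the one bond drawn as lost. N8-C2 rises to a double bond, which leaves C2 as a methylene end on nitrogen. N8 now bears a formal positive charge and C5 a formal negative charge. The open product carries these two charges on adjacent atoms and is neutral overall.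

As drawn, this reaction is a ring opening of an aziridine to an azomethine ylide; a card (a summary in numbers, counted over reactions of one class) of that class is counted over 49 such reactions that we have computed ourselves; they all start from an aziridine-2,2-dicarbonitrile with an aryl or hetaryl group on nitrogen. Energies are electronic energies at ωB97M-V/def2-TZVP//B3LYP-D3(BJ)/def2-SVP in the gas phase; a barrier counts from the minimum at the reactant end of the path. The barriers on the card centre on a median of 32.6 kcal/mol and, for eight of ten, stay between 32.1 kcal/mol and 33.5 kcal/mol. Estimating each member by the median of all the others gives a mean absolute error of 0.6 kcal/mol, and 98% of the members come out within two kcal/mol. The card's estimate for this reaction, made without it, comes to 32.6 kcal/mol. This reaction's barrier from the calculation itself is 32.5 kcal/mol. Against the card's middle eight tenths this barrier lies inside the span. 0.1 kcal/mol too high: so the estimate came out, a miss smaller than the card's mean error of 0.6 kcal/mol. At the saddle point, eight of ten of the card's reactions show C5-C2 at 2.00 Å to 2.02 Å; estimate 2.01 Å, calculation 2.01 Å.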